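Look at what sits on the reacting atoms in this reaction: `O=[C:6]1[CH2:8][CH:2]=[CH:4][C@@H:1](c2cccc(F)c2)[O:3]1>>O=[C:6]=[O:3].Fc1cccc(/[CH:1]=[CH:4]\[CH:2]=[CH2:8])c1`. The ring as drawn has six atoms. C1 carries one hydrogen and a phenyl ring with a fluorine at its meta position, and C1 is bonded to the ring oxygen O3. Next to C1 stands C4, one end of the ring double bond; C2 is the other end. C2 is joined to C8, a methylene group. C8 is bonded to C6, the carbonyl carbon, and C6 closes the ring through O3.

Which bonds must change? Two bonds break, C8-C6 and C1-O3. C6 then leaves with both of its oxygens as carbon dioxide, and O3-C6 rises to a double bond. In the remaining chain of four carbons, C8-C2 and C4-C1 each rise to a double bond, while C2-C4 drops to a single bond.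

As drawn, from left to right, this step is a retro-hetero-Diels-Alder loss of carbon dioxide from a 3,6-dihydro-2-pyranone to a diene.

Where does the geometry come from? The saddle point and the minima on both sides were optimised at B3LYP-D3(BJ)/def2-SVP in gas phase, and every other level here is a single point on those structures. That leaves two open questions for you. How high is the barrier at each level? And how far does each one lie from the barrier at the geometry's own level?

One convention you need now: unless the sentence names something else, read every energy as electronic energy at B3LYP-D3(BJ)/def2-SVP in the gas phase and every barrier as measured from the reactant at its lowest located minimum.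

Start at the geometry's own level, where the calculation gives a barrier of 37.7 kcal/mol in electronic energy above the reactant at its lowest located minimum at B3LYP-D3(BJ)/def2-SVP in the gas phase. Now take the functionals one after another, all with the basis set of that level. The first of them yields a barrier of 39.0 kcal/mol in electronic energy above the reactant at its lowest located minimum at B3LYP/def2-SVP//B3LYP-D3(BJ)/def2-SVP in the gas phase. The second brings a barrier of 43.4 kcal/mol in electronic energy above the reactant at its lowest located minimum at PBE0-D3(BJ)/def2-SVP//B3LYP-D3(BJ)/def2-SVP in the gas phase. The third comes out with a barrier of 46.5 kcal/mol in electronic energy above the reactant at its lowest located minimum at ωB97X-D/def2-SVP//B3LYP-D3(BJ)/def2-SVP in the gas phase. What about the other basis sets, with the functional of the geometry's level? One of them yields a barrier of 36.5 kcal/mol in electronic energy above the reactant at its lowest located minimum at B3LYP-D3(BJ)/6-31G(d)//B3LYP-D3(BJ)/def2-SVP in the gas phase. The other gives a barrier of 34.8 kcal/mol in electronic energy above the reactant at its lowest located minimum at B3LYP-D3(BJ)/def2-TZVP//B3LYP-D3(BJ)/def2-SVP in the gas phase.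

And the two ends of the step? Take the levels in the same order. The geometry's own level has a reaction energy of -0.9 kcal/mol in electronic energy between the separate, relaxed molecules of the two sides at B3LYP-D3(BJ)/def2-SVP in the gas phase. The functionals bring a reaction energy of -6.4 kcal/mol in electronic energy between the separate, relaxed molecules of the two sides at B3LYP/def2-SVP//B3LYP-D3(BJ)/def2-SVP in the gas phase, then a reaction energy of 6.2 kcal/mol in electronic energy between the separate, relaxed molecules of the two sides at PBE0-D3(BJ)/def2-SVP//B3LYP-D3(BJ)/def2-SVP in the gas phase. The third has a reaction energy of 3.9 kcal/mol in electronic energy between the separate, relaxed molecules of the two sides at ωB97X-D/def2-SVP//B3LYP-D3(BJ)/def2-SVP in the gas phase. The basis sets bring a reaction energy of 0.0 kcal/mol in electronic energy between the separate, relaxed molecules of the two sides at B3LYP-D3(BJ)/6-31G(d)//B3LYP-D3(BJ)/def2-SVP in the gas phase, then a reaction energy of -7.3 kcal/mol in electronic energy between the separate, relaxed molecules of the two sides at B3LYP-D3(BJ)/def2-TZVP//B3LYP-D3(BJ)/def2-SVP in the gas phase.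

Now back to the barriers: how far does each lie from the geometry's own level? Begin with the functionals: from B3LYP-D3(BJ)/def2-SVP to B3LYP/def2-SVP//B3LYP-D3(BJ)/def2-SVP the barrier, counted from the reactant at its lowest located minimum, rises by 1.3 kcal/mol; both barriers are in electronic energy in the gas phase. For the second, from B3LYP-D3(BJ)/def2-SVP to PBE0-D3(BJ)/def2-SVP//B3LYP-D3(BJ)/def2-SVP the barrier, counted from the reactant at its lowest located minimum, rises by 5.7 kcal/mol; both barriers are in electronic energy in the gas phase. For the third, from B3LYP-D3(BJ)/def2-SVP to ωB97X-D/def2-SVP//B3LYP-D3(BJ)/def2-SVP the barrier, counted from the reactant at its lowest located minimum, rises by 8.8 kcal/mol; both barriers are in electronic energy in the gas phase. Turning to the basis sets, from B3LYP-D3(BJ)/def2-SVP to B3LYP-D3(BJ)/6-31G(d)//B3LYP-D3(BJ)/def2-SVP the barrier, counted from the reactant at its lowest located minimum, falls by 1.2 kcal/mol; both barriers are in electronic energy in the gas phase. And for the remaining one, from B3LYP-D3(BJ)/def2-SVP to B3LYP-D3(BJ)/def2-TZVP//B3LYP-D3(BJ)/def2-SVP the barrier, counted from the reactant at its lowest located minimum, falls by 2.9 kcal/mol; both barriers are in electronic energy in the gas phase. Outside that comparison, ωB97M-V/def2-TZVP, which benchmarks usually find more accurate, gives this step a barrier of 45.6 kcal/mol and a reaction energy of +0.7 kcal/mol on the same geometries.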